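`COC[C:5]1=[CH:8][C@:2](C)([C:1](=O)OC)[CH:4]=[CH:7]1`

The bonds to deal with are C1-C4, the one to make, and C1-C2, the one to break, in this step: `COC[C:5]1=[CH:8][C@:2](C)([C:1](=O)OC)[CH:4]=[CH:7]1>>COC[C:5]1=[CH:7][C@@H:4]([C:1](=O)OC)[C:2](C)=[CH:8]1`. The starting material is `COCC1=C[C@](C)(C(=O)OC)C=C1`, the product is `COCC1=C[C@@H](C(=O)OC)C(C)=C1`, and the two are isomers. As drawn, from left to right, this step is a [1,5]-sigmatropic shift of an acyl group around a cyclopentadiene ring.

Take the starting material apart as a synthetic chemist reads it. The ring has five carbons, which run C2, C4, C7, C5, C8 and back to C2. C2 is the one saturated carbon of that ring and bears no hydrogen. It carries a methyl group and a methyl ester, and the ester is attached through its carbonyl carbon, C1. With the methyl group, the ester and its two ring neighbours, C2 has four different substituents and is a stereocentre as drawn. The double bonds of the ring are C4-C7 and C5-C8. C4, C7 and C8 each bear one hydrogen, and C5 bears a methoxymethyl group.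

Now track the ester, which is the practical question here. C1 is the atom that changes partners, and it takes its carbonyl oxygen and its methoxy group along. C2 and C4 are neighbours in the ring, so the ester moves over by one ring position. C1-C2 breaks and C1-C4 forms. C4 keeps its hydrogen, and in the product it is the saturated ring carbon, bearing that hydrogen and the ester. It is now the stereocentre of the molecule. C2 keeps its methyl group and loses the ester.

The double bonds of the ring shift as well. C2-C8 rises to a double bond and C7-C5 rises to a double bond, while C4-C7 drops to a single bond and C5-C8 drops to a single bond. The methoxymethyl group stays on C5 throughout. That carbon is two bonds from C2 through C8 and two bonds from C4 through C7, and in the product it is an alkene carbon again, now double-bonded to C7.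

Energies are electronic, at B3LYP-D3(BJ)/def2-SVP in the gas phase, counted from the minimum at the reactant end of the path; how far a bond has come means the share made of its change in Wiberg bond order between the path's two ends. This step's barrier is 27.6 kcal/mol and its reaction energy -4.1 kcal/mol. The saddle point in numbers: C1-C4 1.84 Å (bond order 0.47) and C1-C2 1.85 Å (bond order 0.46). At the saddle point the two forming and breaking bonds have come 50% of their way on the mean; its class, 184 steps computed alike, has a median of 49%, with eight of ten from 48% to 52%: this step lies inside that span. These steps split at their median reaction energy, -2.7 kcal/mol: the half with the lower reaction energies has its saddle points at a median of 49%, the other half at 50%: within a point of each other: in this class the two halves do not part; this step is of the half with the lower reaction energies. Beside two other classes computed alike, from the most downhill on, each with its median reaction energy and the median of how far the bonds have come at its saddle points: a retro-Diels-Alder loss of carbon dioxide from the bicyclic adduct of a 2-pyrone and an alkyne, 372 steps: -53.4 kcal/mol, 39%; a gas-phase four-centre addition of a single alcohol molecule across the carbonyl group of a ketene, 30 steps: -10.6 kcal/mol, 49%; this step's class, 184 steps: -2.7 kcal/mol, 49%. Within 3 points of the median of this step's class: there lie eight of ten or more of its steps, and so much a next step of the class has to allow for.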